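What sits on and next to the reacting atoms of `c1coc([C:1]#[N+:10][N-:3][C:7]2=[C:6]([CH3:8])CCC2)c1>>c1coc(/[CH:1]=[N:10]/[N:3]=[C:7]2/CCC[C:6]2=[CH2:8])c1`? C1 carries a furan ring, bound through the ring carbon beside the oxygen, and its other neighbour is N10. C8 is a methyl carbon on C6, and H8 is one of its three hydrogens. C6 and C7 are neighbours in a carbocycle. That ring has five members. N3 stands between N10 and C7.

The step drawn here, read from left to right, is a [1,6] shift of hydrogen from a methyl group, cis to the dipole on the far carbon of the vinyl group, to the nitrile carbon of an N-vinyl nitrile imine, giving an azine. This shift is one of two rival steps of this nitrile imine, and this calculation does not show it to beat the other, ring closure to a 4H-pyrazole.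

What is each molecule? The reactant is neutral overall and has its formal charges on neighbouring nitrogens, plus on N10 and minus on N3. The product bears no formal charge. Its C1 holds the furan ring and the former H8, and its C6 holds a methylene end, C8.

Which bonds are new, and which are gone? H8-C1 forms, and H8-C8 breaks: H8 passes from C8 to C1. C8-C6 rises to a double bond, and C7-N3 rises to a double bond. C6-C7 drops to a single bond. N10-C1 is drawn triple in the reactant and double in the product.

A reaction energy is the difference between the reactant and the product, each at its lowest located minimum; the two levels differ in how the energy is computed, not in the structures: the geometries are those of B3LYP-D3(BJ)/def2-SVP; the comparison is of electronic energies in the gas phase. This step's reaction energy is -19.9 kcal/mol at B3LYP-D3(BJ)/def2-SVP and -26.3 kcal/mol at ωB97M-V/def2-TZVP; the shift is -6.4 kcal/mol. Within the class, over 99 counted steps, the median shift is -7.2 kcal/mol and eight of ten fall between -8.6 kcal/mol and -5.9 kcal/mol; among those counted, this step lies inside that span. Given a further step of the class, the estimate of the reaction energy at ωB97M-V/def2-TZVP is the value at B3LYP-D3(BJ)/def2-SVP less 7.2 kcal/mol, with a margin of 1.4 kcal/mol, as far as that span reaches from the median; it is the shift's spread that the margin measures: how near either level comes to the true value is another matter. For this step the rule yields -19.9 kcal/mol less 7.2 kcal/mol, that is -27.1 kcal/mol, where ωB97M-V/def2-TZVP gives -26.3 kcal/mol, a gap of 0.8 kcal/mol, inside the margin; the rule aside, 6.4 kcal/mol separates the value at B3LYP-D3(BJ)/def2-SVP from the value at ωB97M-V/def2-TZVP.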